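Student: If a paper quotes a barrier for this acyl shift, how does the number depend on the level at which it was obtained?

Tutor: Let us start from the structures. The reactant is `C[C:5](=O)[C@H:3](N)/[CH:8]=[CH:2]\C`. C5 is the carbonyl carbon of an acetyl group, and it is bonded to C3. C3 carries the amino group and a hydrogen, and it is joined to C8. C8 is one end of a double bond drawn to C2, and C2 bears a methyl group. The product is `C[C:5](=O)[C@@H:2](C)/[CH:8]=[CH:3]\N`. Here the acetyl group stands on C2, next to the methyl group, and the amino group on C3 now sits on a double bond.

From these two drawings the changes can be read off. C3-C5 breaks and C5-C2 forms. C3-C8 rises to a double bond, while C8-C2 drops to a single bond. The acetyl carbon therefore passes from one end of a three-carbon chain to the other. At the saddle point the reacting atoms C5, C3, C8 and C2 form a ring of four atoms.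

The saddle point and the minima on both sides were optimised at B3LYP-D3(BJ)/def2-SVP in the gas phase, and the other levels are single points on those structures. How high is the barrier at each of them? A convention is needed beforehand: unless something else is named, an energy here is an electronic energy at B3LYP-D3(BJ)/def2-SVP in the gas phase, and a barrier is counted from the minimum at the reactant end of the path.

For the acetyl group on its way across, with the saddle point and the minima on both sides kept as optimised at B3LYP-D3(BJ)/def2-SVP, the barrier in electronic energy above the minimum at the reactant end of the path in the gas phase comes to 53.0 kcal/mol at B3LYP-D3(BJ)/def2-SVP, 53.2 kcal/mol at B3LYP/def2-SVP and 57.6 kcal/mol at M06-2X/def2-TZVP.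

What does the reaction energy look like along the same list of levels? At the geometry's own level the calculation gives a reaction energy in electronic energy between the minima at the two ends of the path at B3LYP-D3(BJ)/def2-SVP in the gas phase that comes to -10.4 kcal/mol. Next comes a reaction energy in electronic energy between the minima at the two ends of the path at B3LYP/def2-SVP//B3LYP-D3(BJ)/def2-SVP in the gas phase that comes to -10.7 kcal/mol. The third entry is a reaction energy in electronic energy between the minima at the two ends of the path at M06-2X/def2-TZVP//B3LYP-D3(BJ)/def2-SVP in the gas phase that comes to -8.2 kcal/mol.

Now the shifts of the barrier. As for the dispersion term, at B3LYP-D3(BJ)/def2-SVP, in electronic energy, the D3(BJ) dispersion term moves the barrier, counted from the minimum at the reactant end of the path, by 0.3 kcal/mol, which counts as about the same. For the remaining level, set against B3LYP-D3(BJ)/def2-SVP, M06-2X/def2-TZVP//B3LYP-D3(BJ)/def2-SVP raises the barrier, counted from the minimum at the reactant end of the path, by 4.7 kcal/mol, both in electronic energy in the gas phase.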